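`c1ccc([CH:3]=[N+:5]=[N-:1])cc1.C[C:9]#[C:7]C`

The question is how high the barrier of this step stands and what the different numbers quoted for that barrier mean. C3 carries a phenyl group and one hydrogen and is bonded to N5, which is bonded to the terminal N1, while C7 and C9 of the alkyne each carry a methyl group. The step as drawn is `c1ccc([CH:3]=[N+:5]=[N-:1])cc1.C[C:9]#[C:7]C>>C[C:9]1=[C:7](C)[N:1]=[N:5][C@@H:3]1c1ccccc1`. Two bonds form, C3-C9 and N1-C7, and a five-membered ring closes. As drawn, from left to right, this step is a 1,3-dipolar cycloaddition of a diazo compound to an alkyne.

The forecaster judged that the phenyl group would make the diazo compound a fairly reactive partner. The forecaster reasoned that the two methyl groups would make the alkyne a sluggish partner and push the barrier upward. The forecaster reasoned that turning one carbon-carbon pi bond and one carbon-nitrogen pi bond into two new sigma bonds would make the step strongly exothermic. It reasoned that the loss of benzylic conjugation at C3 would temper that release.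

Now for the calculation: unless the sentence names something else, read every energy as electronic energy at ωB97M-V/def2-TZVP on geometries from B3LYP-D3(BJ)/def2-SVP in the gas phase and every barrier as measured from the separated molecules. The calculation arrives at a barrier of 19.1 kcal/mol at ωB97M-V/def2-TZVP//B3LYP-D3(BJ)/def2-SVP in the gas phase, in electronic energy, above the separated molecules. The blind forecast of 19.0 kcal/mol for the barrier in electronic energy above the separated molecules at ωB97M-V/def2-TZVP//B3LYP-D3(BJ)/def2-SVP in the gas phase came out 0.1 kcal/mol too low, which counts as a hit.

The next question is what happens to this figure as the kind of energy changes. With zero-point energy included, the step has a barrier of 20.3 kcal/mol at ωB97M-V/def2-TZVP//B3LYP-D3(BJ)/def2-SVP in the gas phase, in electronic energy with zero-point energy, above the separated molecules. The enthalpy of activation is the heat taken up at constant pressure in going from the reactants to the transition state. For this quantity the step shows a barrier of 19.7 kcal/mol at ωB97M-V/def2-TZVP//B3LYP-D3(BJ)/def2-SVP in the gas phase, in enthalpy, above the separated molecules. Moving to free energy, we reach a barrier of 32.6 kcal/mol at ωB97M-V/def2-TZVP//B3LYP-D3(BJ)/def2-SVP in the gas phase, in free energy (harmonic, 1 atm), above the separated molecules. Treating the low modes after Grimme yields a barrier of 32.7 kcal/mol at ωB97M-V/def2-TZVP//B3LYP-D3(BJ)/def2-SVP in the gas phase, in free energy (low modes after Grimme, 1 atm), above the separated molecules. A change of standard state then leads to a barrier of 30.7 kcal/mol at ωB97M-V/def2-TZVP//B3LYP-D3(BJ)/def2-SVP in the gas phase, in free energy (harmonic, 1 M), above the separated molecules. The same standard state with the Grimme treatment comes to a barrier of 30.8 kcal/mol at ωB97M-V/def2-TZVP//B3LYP-D3(BJ)/def2-SVP in the gas phase, in free energy (low modes after Grimme, 1 M), above the separated molecules.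

The remaining choice is the starting point of the count. The other zero gives a barrier of 24.1 kcal/mol at ωB97M-V/def2-TZVP//B3LYP-D3(BJ)/def2-SVP in the gas phase, in electronic energy, above the complex of the two partners. The same zero in free energy gives a barrier of 27.1 kcal/mol at ωB97M-V/def2-TZVP//B3LYP-D3(BJ)/def2-SVP in the gas phase, in free energy (harmonic, 1 M), above the complex of the two partners.

Last comes where the step leads. The path ends with a -47.7 kcal/mol reaction energy at ωB97M-V/def2-TZVP//B3LYP-D3(BJ)/def2-SVP in the gas phase, in electronic energy, between the minima at the two ends of the path. The geometry method has a -41.7 kcal/mol reaction energy at B3LYP-D3(BJ)/def2-SVP in the gas phase, in electronic energy, between the minima at the two ends of the path. The step also shows a -52.7 kcal/mol reaction energy at ωB97M-V/def2-TZVP//B3LYP-D3(BJ)/def2-SVP in the gas phase, in electronic energy, between the separate, relaxed molecules of the two sides. The blind forecast of -42.0 kcal/mol for the reaction energy in electronic energy between the separate, relaxed molecules of the two sides at ωB97M-V/def2-TZVP//B3LYP-D3(BJ)/def2-SVP in the gas phase came out 10.7 kcal/mol too high.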